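`Clc1cccc([C@@:2]23[CH:8]=[CH:1][C@@H:11]([CH:9]=[CH:7]2)[CH2:3][CH2:6]3)c1`

Two bonds have to be broken in this step, C2-C6 and C11-C3, and the drawing of the reaction is `Clc1cccc([C@@:2]23[CH:8]=[CH:1][C@@H:11]([CH:9]=[CH:7]2)[CH2:3][CH2:6]3)c1>>Clc1cccc(-[c:2]2[cH:8][cH:1][cH:11][cH:9][cH:7]2)c1.[CH2:3]=[CH2:6]`.

As drawn, from left to right, this step is a retro-Diels-Alder loss of an alkene from a bicyclooctadiene to an arene.

What is the one molecule on the left? It is `Clc1cccc([C@:2]23[CH:7]=[CH:9][C@H:11]([CH:1]=[CH:8]2)[CH2:3][CH2:6]3)c1`, a cage with two bridgehead carbons, C2 and C11, joined by three bridges. Two of these bridges, C8-C1 and C9-C7, each hold a carbon-carbon double bond. The third bridge, C3-C6, is saturated and is the one tied to the bridgeheads by the two bonds that break.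

What sits at the reacting atoms? C2 carries a phenyl ring with a chlorine meta to the bond that links this ring to the cage. C11 carries a single hydrogen. C3 and C6 are methylene carbons, with two hydrogens each.

What stands on the right? There are two separate molecules. One is `Clc1cccc(-c2ccccc2)c1`, a biphenyl with one chlorine, and the other is ethene, `[CH2:3]=[CH2:6]`. C3 and C6 are the two carbons of the ethene, and C3-C6 rises to a double bond.

Which bonds change in the remaining ring? C2, C8, C1, C11, C9 and C7 are the atoms of the new benzene ring. No pair of atoms that starts unbonded ends up bonded. C2-C8, C2-C7, C1-C11 and C11-C9, all drawn single on the left, gain double-bond character as ring bonds of the arene. C8-C1 and C9-C7, drawn double on the left, become ring bonds of the same arene and give up part of their double-bond character.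

The class is one in which one molecule becomes two; the geometries, the harmonic frequencies and the energies all come from one level, B3LYP-D3(BJ)/def2-SVP in the gas phase; both reaction energies are differences between the separate, relaxed molecules of the two sides, product side less reactant side; each species counts as an ideal gas at 1 atm, 298.15 K. This step's reaction energy is -7.0 kcal/mol in electronic energy and -23.2 kcal/mol in free energy: a correction of -16.2 kcal/mol. -13.6 kcal/mol is the entropy term by itself: splitting one molecule into two trades vibration for translation and rotation; the remaining -2.6 kcal/mol of the correction comes from zero-point energy and thermal enthalpy. Across all classes, over 8,144 computed steps in which one molecule becomes two (none larger than 24 non-hydrogen atoms), the median of the corrections is -15.1 kcal/mol and four in five fall between -17.1 kcal/mol and -13.3 kcal/mol; so a step of no known class is estimated by its electronic reaction energy less 15.1 kcal/mol, with 2.0 kcal/mol as the margin. That margin comes from the steps counted, most of which lose a small molecule, and does not hold for every class: many steps that split a molecule take off about 18 kcal/mol. Counting this class alone, 149 steps give a median correction of -16.5 kcal/mol, four in five between -17.0 kcal/mol and -15.8 kcal/mol; this step's own correction lies inside that range. The class's rule gives a further step's reaction energy in free energy as its electronic reaction energy less 16.5 kcal/mol, give or take 0.7 kcal/mol, that range's farthest reach from its median; what the margin covers is the correction's spread, not the error of a reaction energy. Worked on this step, the rule by the count of molecules gives -22.1 kcal/mol; computed: -23.2 kcal/mol; 1.1 kcal/mol apart, inside the count's margin of 2.0 kcal/mol. By the class's median, -7.0 kcal/mol less 16.5 kcal/mol, the estimate for this step is -23.5 kcal/mol: a gap of 0.3 kcal/mol to the computed -23.2 kcal/mol, inside the class's margin of 0.7 kcal/mol; the nearer estimate is the class's.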